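`CC(C)(C)[C:11]1=[CH:5][C@H:4]2[O:3][C:2](=O)[C@:9]1(F)[CH:10]=[CH:1]2`

Take only what is drawn, and take nothing else on trust. C9 carries the fluorine and is joined to C2, the carbonyl carbon of the bridge. C11, the neighbour of C9, carries the tert-butyl group. C4 carries one hydrogen and the bridge oxygen O3, and its other neighbours are C5 and C1. C10 and C1 share a double bond, and so do C11 and C5.

The step as drawn is `CC(C)(C)[C:11]1=[CH:5][C@H:4]2[O:3][C:2](=O)[C@:9]1(F)[CH:10]=[CH:1]2>>O=[C:2]=[O:3].CC(C)(C)[c:11]1[c:9](F)[cH:10][cH:1][cH:4][cH:5]1`. As drawn, from left to right, this step is a retro-Diels-Alder loss of carbon dioxide from the bicyclic adduct of a 2-pyrone and an alkyne. Two bonds break, C9-C2 and C4-O3. O3 and C2 leave with the carbonyl oxygen as carbon dioxide. C1, C4, C5, C9, C10 and C11 stay behind as the benzene ring of the product, with fluorine on C9 and the tert-butyl group on C11.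

The forecaster reasoned that the large driving force would hold the barrier down. It argued that lengthening C4-O3 would spread positive character from C4 over C11 and C10. It reasoned that lengthening C9-C2 would leave a costly acylium-like carbon at C2. It concluded that C4-O3 would stretch ahead of C9-C2. It reasoned that the path would run in one stage, since C9-C2 would have no reason to persist once C4-O3 was largely gone. The forecaster judged that the bond lengthening required would put the transition state central.

Now the calculation: unless something else is named, an energy here is an electronic energy at B3LYP-D3(BJ)/def2-SVP in the gas phase, and a barrier is counted from the minimum at the reactant end of the path, and bond orders are Wiberg bond orders in the IAO basis.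

How long are C9-C2 and C4-O3 on the climb? At 4% of the stretch of the path in which the bonds change the electronic energy at B3LYP-D3(BJ)/def2-SVP in the gas phase is 4.1 kcal/mol above the minimum at the reactant end of the path, with C9-C2 at 1.59 Å (bond order 0.83), C4-O3 at 1.61 Å (0.79). Where does the transition state lie? The transition state comes at 34% of the stretch of the path in which the bonds change. And what has become of C9-C2 and C4-O3 there? At 34% of the stretch of the path in which the bonds change the electronic energy at B3LYP-D3(BJ)/def2-SVP in the gas phase is 13.0 kcal/mol above the minimum at the reactant end of the path, with C9-C2 at 1.76 Å (bond order 0.63), C4-O3 at 1.92 Å (0.45). The point at 34% of that stretch is not the path's end: its energy stands 66.3 kcal/mol above the minimum at the product end of the path. The calculation gives a reaction energy in electronic energy between the minima at the two ends of the path at B3LYP-D3(BJ)/def2-SVP in the gas phase that comes to -53.3 kcal/mol.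

How high is the saddle? One computed figure is a barrier in electronic energy above the minimum at the reactant end of the path at ωB97M-V/def2-TZVP//B3LYP-D3(BJ)/def2-SVP in the gas phase that comes to 17.9 kcal/mol. The path's own figure is a barrier in electronic energy above the minimum at the reactant end of the path at B3LYP-D3(BJ)/def2-SVP in the gas phase that comes to 13.0 kcal/mol. The blind forecast of 28.0 kcal/mol for the barrier in electronic energy above the minimum at the reactant end of the path at B3LYP-D3(BJ)/def2-SVP in the gas phase came out 15.0 kcal/mol too high.

On the place of the saddle, the blind forecast that the transition state would be central does not hold: judged by how far the bond changes have come at the transition state, 38% on average (under 40% early, over 60% late), the transition state is early; the per cent of the stretch says where it lies on the way, which is another measure.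

Which of the two bonds stands further along at the transition state? C4-O3 is further along than C9-C2 at the transition state. Where does each bond pass the midpoint of its change? C4-O3 reaches half of its change at 35% of the stretch of the path in which the bonds change, and C9-C2 reaches half of its change at 50% of that stretch. And the sequence of C4-O3 and C9-C2 along the path? The blind forecast that C4-O3 would change before C9-C2 along the path has the numbers leaning in its favour: they put C4-O3 ahead, though not by enough on every measure for a firm call. The forecast that the path would run in one stage holds: along the path the bonds change in one stage.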